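`O=[S:1]1(=O)[CH2:8][CH:7]=[CH:6][C@@H:9]1OC(F)(F)F>>O=[S:1]=O.FC(F)(F)O/[CH:9]=[CH:6]\[CH:7]=[CH2:8]`

`O=[S:1]1(=O)[CH2:8][CH:7]=[CH:6][C@@H:9]1c1cccc(F)c1>>O=[S:1]=O.Fc1cccc(/[CH:9]=[CH:6]\[CH:7]=[CH2:8])c1`

Each of the two reactions drawn here, read from left to right, is a cheletropic loss of sulfur dioxide from a 3-sulfolene to a diene.

Same skeleton in both reactants: a five-membered ring of one sulfur and four carbons, with two oxygens on the sulfur and one carbon-carbon double bond opposite it. Atom map, also the same: S1 is bonded to the methylene carbon C8 and to the ring carbon C9, and C6 and C7 carry the double bond. C9 holds one hydrogen and the varied group, and it is a stereocentre.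

Two bonds break, C8-S1 and C9-S1, and S1 leaves with its two oxygens. Nothing forms between atoms that were apart. Along the carbon chain, C8-C7 rises to a double bond, C6-C9 rises to a double bond, and C7-C6 drops to a single bond.

The one change is the group on C9. The trifluoromethoxy member has an oxygen on C9, and that oxygen carries a carbon with three fluorines. The 3-fluorophenyl member has a benzene ring bonded to C9 through one ring carbon, with fluorine meta to that carbon. Either way, the group sits directly on a reacting atom, C9.

Products: sulfur dioxide from both, plus a diene with the group on its end carbon C9 and a bare methylene end at C8. The group and C7 are drawn cis across C6-C9.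

Electronic energy and the gas phase apply to every barrier here; both members' barriers are counted from the reactant at its lowest located minimum; one set of geometries, from B3LYP-D3(BJ)/def2-SVP, serves both levels; gaps of 1.0 kcal/mol or less are left uncalled. At M06-2X/def2-TZVP, the trifluoromethoxy member has a barrier of 29.9 kcal/mol and the 3-fluorophenyl member one of 31.9 kcal/mol; the gap is 2.0 kcal/mol, and the lower barrier is the trifluoromethoxy member's. The trifluoromethoxy member's barrier stands at 32.4 kcal/mol and the 3-fluorophenyl member's at 34.7 kcal/mol at ωB97M-V/def2-TZVP, a gap of 2.3 kcal/mol with the trifluoromethoxy member as the lower. The change from M06-2X/def2-TZVP to ωB97M-V/def2-TZVP moves the trifluoromethoxy member's barrier by +2.5 kcal/mol and the 3-fluorophenyl member's by +2.8 kcal/mol; the gap, the 3-fluorophenyl member's barrier less the trifluoromethoxy member's, goes from +2.0 kcal/mol to +2.3 kcal/mol: a move of 0.3 kcal/mol. Taking the counted pairs of the class together, 397 pairs of 293 reactions, the sizes of the moves have these medians: 2.1 kcal/mol for a barrier, 0.2 kcal/mol for a gap; for eight of ten gaps the move is 0.4 kcal/mol or less; 240 of the pairs have a gap that is called at M06-2X/def2-TZVP: at ωB97M-V/def2-TZVP the order is kept in 227 of these, turned round in none and too close to call in 13; this pair is among those counted. Turning to a further pair of the class, the gap at M06-2X/def2-TZVP carries over to ωB97M-V/def2-TZVP as it is, within 0.4 kcal/mol in eight cases of ten; against a gap's 0.2 kcal/mol, a barrier's own median move is 2.1 kcal/mol: twice as much or more; none of these numbers says how accurate either level is. Here the gap moves by 0.3 kcal/mol, which is within the allowance of 0.4 kcal/mol; the trifluoromethoxy member has the lower barrier at M06-2X/def2-TZVP and at ωB97M-V/def2-TZVP alike: the order holds.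

How often such an estimate holds was counted on some computed cases of the class; for further cases it may hold less often.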